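Draw the two substrates, `O=[c:5]1[o:9][n:7][c:6]([CH2:4]CC(F)F)[o:8]1` and `CC(=O)C[CH2:4][c:6]1[n:7][o:9][c:5](=O)[o:8]1`, and each shows one five-membered ring with a side chain. C5 carries the carbonyl oxygen, and C6 carries the chain through C4. The step pulls the ring apart: C4-N7 forms, while C4-C6, N7-O9 and C5-O8 break, giving carbon dioxide and an isocyanate on the chain. The one change lies at the far end of that chain. One member ends in a difluoromethyl group and the other in an acetyl group, with a methylene between that group and C4. The varied group sits on no reacting atom and next to none.

From the structures alone, the forecaster reasoned that the barrier would depend on how willingly C4 can give electron density to the nitrogen as it migrates. It reasoned that any pull on C4 would raise the barrier. Both groups were expected to act only weakly at that distance, so the two barriers should be close. The forecaster thought the difluoromethyl group would pull somewhat harder on the chain than a single carbonyl. It pictured the acetyl oxygen folding back toward the migrating carbon and N7 to give a weak donor contact. The fluorines were expected to offer no such help. The forecaster concluded that the acetyl member would have the lower barrier, with a small separation between the two.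

What follows is electronic energy at ωB97M-V/def2-TZVP on geometries from B3LYP-D3(BJ)/def2-SVP in the gas phase wherever nothing else is named, with each barrier counted from the reactant at its lowest located minimum. The blind forecast that the acetyl member would have the lower barrier does not hold: the barrier in electronic energy above the reactant at its lowest located minimum at ωB97M-V/def2-TZVP//B3LYP-D3(BJ)/def2-SVP in the gas phase for the acetyl member, 43.0 kcal/mol, is higher than that for the difluoromethyl member, 41.6 kcal/mol. On the size of the gap, the blind forecast of 1.0 kcal/mol for the gap by which the acetyl member would lie below the other, both barriers taken in electronic energy above the reactant at its lowest located minimum at ωB97M-V/def2-TZVP//B3LYP-D3(BJ)/def2-SVP in the gas phase, came out 2.4 kcal/mol too large. In the calculation, the barrier in electronic energy above the reactant at its lowest located minimum at ωB97M-V/def2-TZVP//B3LYP-D3(BJ)/def2-SVP in the gas phase of the difluoromethyl member lies 1.4 kcal/mol below that of the acetyl member.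

What do the two transition states look like, bond by bond? Charges are IAO charges and bond orders are Wiberg bond orders in the IAO basis, at B3LYP-D3(BJ)/def2-SVP. C4 is the reacting atom that carries the chain with the varied group. The bonds to ask about next are C4-N7 and C4-C6, and then N7-O9 and C5-O8 in the ring. Across the pair, the two members are about the same in the share of its change in bond order that C4-N7 has made, the share of its change in bond order that C4-C6 has made, the share of its change in bond order that N7-O9 has made, the share of its change in bond order that C5-O8 has made, the charge on C4, the charge on C6, the charge on N7, the charge on O9, the charge on C5 and the charge on O8, all at the transition state.

Within each member the bonds can still be ranked. N7-O9 is one of the two ring bonds that break. N7-O9 is further along than C4-N7 at the transition state of the difluoromethyl member, and at the transition state of the difluoromethyl member, C4-C6 is less advanced than N7-O9. Turning to the acetyl chain, at the transition state of the acetyl member, C4-N7 is less advanced than N7-O9, and N7-O9 is further along than C4-C6 at the transition state of the acetyl member.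

C5-O8 is the other ring bond that breaks. C5-O8 is further along than C4-N7 at the transition state of the difluoromethyl member, and C5-O8 is further along than C4-C6 at the transition state of the difluoromethyl member. With the acetyl chain, at the transition state of the acetyl member, C5-O8 is further along than C4-N7, and at the transition state of the acetyl member, C5-O8 is further along than C4-C6. Between the two ring bonds, at the transition state of the difluoromethyl member, C5-O8 is further along than N7-O9.

For the position along the path, the transition state is central in both members. The step ends in carbon dioxide and the isocyanate, and the reaction energy in electronic energy between the separate, relaxed molecules of the two sides at ωB97M-V/def2-TZVP//B3LYP-D3(BJ)/def2-SVP in the gas phase for the acetyl member, -35.4 kcal/mol, is higher than that for the difluoromethyl member, -36.7 kcal/mol. Back at the two barriers, the barrier in electronic energy above the reactant at its lowest located minimum at B3LYP-D3(BJ)/def2-SVP in the gas phase for the acetyl member, 39.7 kcal/mol, and that for the difluoromethyl member, 39.1 kcal/mol, are about the same.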